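The question is how high the barrier of this step is, and which number that word stands for. Read off the structures in `C=C(c1ccco1)/[CH:5]=[CH:4]\[CH:1]=[CH:2]/[CH3:6]>>C=C(c1ccco1)[CH2:5]/[CH:4]=[CH:1]\[CH:2]=[CH2:6]`, C6 is a methyl carbon at one end of the chain and carries H6. The other chain end, C5, bears an alkene carbon with a terminal methylene group and a furan ring. C4, C1 and C2 lie between them. H6-C6 breaks and H6-C5 forms. C4-C5 drops to a single bond, C2-C1 drops to a single bond, C1-C4 rises to a double bond and C6-C2 rises to a double bond.

The step drawn here, read from left to right, is a [1,5]-sigmatropic hydrogen shift.

The forecaster reasoned that C5 would become a saturated carbon and cut one conjugative link to the furan side. It reasoned that a terminal double bond at C2 and C6 should also be less stable than the internal one at C1 and C2. Both effects should push the product uphill, so the step was expected to be endothermic. The forecaster thought the barrier would come from a carbon-hydrogen bond stretched as the hydrogen bridges C6 and C5. The group on C5 and the conjugation lost along the path should add slightly to it.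

Now the numbers. Unless something else is named, barriers are counted from the reactant at its lowest located minimum and given in electronic energy, in the gas phase, at ωB97M-V/def2-TZVP//B3LYP-D3(BJ)/def2-SVP. The calculation gives a 41.5 kcal/mol barrier at ωB97M-V/def2-TZVP//B3LYP-D3(BJ)/def2-SVP in the gas phase, in electronic energy, above the reactant at its lowest located minimum. The blind forecast of 37.0 kcal/mol for the barrier in electronic energy above the reactant at its lowest located minimum at ωB97M-V/def2-TZVP//B3LYP-D3(BJ)/def2-SVP in the gas phase proved 4.5 kcal/mol too low.

The next question is what happens as the kind of energy changes. The first correction brings a 38.4 kcal/mol barrier at ωB97M-V/def2-TZVP//B3LYP-D3(BJ)/def2-SVP in the gas phase, in electronic energy with zero-point energy, above the reactant at its lowest located minimum. The next step along gives a 37.6 kcal/mol barrier at ωB97M-V/def2-TZVP//B3LYP-D3(BJ)/def2-SVP in the gas phase, in enthalpy, above the reactant at its lowest located minimum. Further on stands a 39.4 kcal/mol barrier at ωB97M-V/def2-TZVP//B3LYP-D3(BJ)/def2-SVP in the gas phase, in free energy (harmonic, 1 atm), above the reactant at its lowest located minimum. The other treatment of the low modes gives a 39.4 kcal/mol barrier at ωB97M-V/def2-TZVP//B3LYP-D3(BJ)/def2-SVP in the gas phase, in free energy (low modes after Grimme, 1 atm), above the reactant at its lowest located minimum.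

The standard state of a free energy for dissolved species is the reference concentration that every species is taken to have, in place of a reference pressure of the gas. Quoted on that footing, the step has a 39.4 kcal/mol barrier at ωB97M-V/def2-TZVP//B3LYP-D3(BJ)/def2-SVP in the gas phase, in free energy (harmonic, 1 M), above the reactant at its lowest located minimum. With both choices made, the figure is a 39.4 kcal/mol barrier at ωB97M-V/def2-TZVP//B3LYP-D3(BJ)/def2-SVP in the gas phase, in free energy (low modes after Grimme, 1 M), above the reactant at its lowest located minimum.

The same structures can also be scored by other methods. With the saddle point and the minima on both sides kept as optimised at B3LYP-D3(BJ)/def2-SVP, the barrier in electronic energy above the reactant at its lowest located minimum in the gas phase comes to 38.6 kcal/mol at B3LYP-D3(BJ)/def2-SVP, 38.0 kcal/mol at PBE0-D3(BJ)/def2-TZVP, 41.7 kcal/mol at ωB97X-D/def2-TZVP and 41.5 kcal/mol at ωB97M-V/def2-TZVP. Set against the geometry's own level, going from B3LYP-D3(BJ)/def2-SVP to PBE0-D3(BJ)/def2-TZVP//B3LYP-D3(BJ)/def2-SVP, in electronic energy in the gas phase, moves the barrier, counted from the reactant at its lowest located minimum, by 0.6 kcal/mol: the two values count as about the same. Going from B3LYP-D3(BJ)/def2-SVP to ωB97X-D/def2-TZVP//B3LYP-D3(BJ)/def2-SVP, in electronic energy in the gas phase, raises the barrier, counted from the reactant at its lowest located minimum, by 3.1 kcal/mol.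

What remains is where the step leads. The step has a reaction energy of 1.7 kcal/mol at ωB97M-V/def2-TZVP//B3LYP-D3(BJ)/def2-SVP in the gas phase, in electronic energy, between the minima at the two ends of the path. It also has a reaction energy of 1.7 kcal/mol at ωB97M-V/def2-TZVP//B3LYP-D3(BJ)/def2-SVP in the gas phase, in electronic energy, between the reactant and the product, each at its lowest located minimum. The geometry's own method gives a reaction energy of 2.9 kcal/mol at B3LYP-D3(BJ)/def2-SVP in the gas phase, in electronic energy, between the minima at the two ends of the path. The blind forecast of 7.0 kcal/mol for the reaction energy in electronic energy between the reactant and the product, each at its lowest located minimum at ωB97M-V/def2-TZVP//B3LYP-D3(BJ)/def2-SVP in the gas phase proved 5.3 kcal/mol too high.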